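What can be read off the drawing before any number is asked for? The reactant is `C=[CH:9][CH:3](C)[C:2](=[O:5])[N:4](C)O`. C3 carries a methyl group, the vinyl group through C9, and the carbonyl carbon C2. C2 is double-bonded to O5 and single-bonded to N4. N4 in turn bears a methyl group and a hydroxyl group. C9 is one end of a carbon-carbon double bond whose other end is a terminal methylene.

The products are `C[CH:3]=[C:2]=[O:5]` and `C=[CH:9][N:4](C)O`. Comparing the two sides, N4-C9 forms, C3-C9 breaks and N4-C2 breaks, while C3-C2 rises to a double bond. The vinyl group thus leaves C3 for N4, and the carbonyl fragment departs with C3. The atoms N4, C2, C3 and C9 make up a ring of four at the transition state, and O5 stands outside it.

What would one say without a calculation? The forecaster reasoned that a four-membered cyclic array should make the barrier high. It reasoned that the hydroxyl and methyl groups on N4 would make the lone pair of that nitrogen available, so that N4 could begin to bond to C9 while the amide bond was still intact. The forecaster pictured a second stage in which the two old bonds would break, as in the opening of a small ring. The forecaster inferred that a saddle point lying between one bond formation and two cleavages should stand near the middle of the overall progress.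

A sceptic needs definitions before trusting any figure. For the bonds, by bond order is meant the Wiberg bond order in the IAO basis, by charge the IAO charge. For the energies, what follows is electronic energy at B3LYP-D3(BJ)/def2-SVP in the gas phase wherever nothing else is named, with each barrier counted from the minimum at the reactant end of the path.

The opening question is where the top of the path lies, and the calculation locates it plainly: the transition state comes at 51% of the stretch of the path in which the bonds change. On the location of the saddle point, the blind forecast that the transition state would be central holds: judged by how far the bond changes have come, the transition state is central.

What do the three bonds of the ring look like close to that place? 50% into the stretch of the path in which the bonds change, the electronic energy at B3LYP-D3(BJ)/def2-SVP in the gas phase stands at 79.2 kcal/mol above the minimum at the reactant end of the path; N4-C9 is 1.55 Å long (bond order 0.81), C3-C9 is 1.99 Å long (0.52), N4-C2 is 1.60 Å long (0.71). Which of the bonds to nitrogen has come further there? N4-C9 is further along than N4-C2 at the transition state. The same question can be put to the two bonds at C9, and here at the transition state, N4-C9 is further along than C3-C9.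

A single point says nothing about sequence, so each bond has to be followed over the whole stretch. For the new bond, N4-C9 reaches half of its change at 35% of the stretch of the path in which the bonds change. For the amide bond, N4-C2 reaches half of its change at 62% of that stretch. As to the sequence at nitrogen, the blind forecast that N4-C9 would change before N4-C2 along the path holds: along the path N4-C9 changes before N4-C2.

What is left to happen on the product side of the summit? The thing to look at is how much of the old bonds at C3 and at C2 remains. 75% into the stretch of the path in which the bonds change, the electronic energy at B3LYP-D3(BJ)/def2-SVP in the gas phase stands at 62.0 kcal/mol above the minimum at the reactant end of the path; N4-C9 is 1.44 Å long (bond order 0.99), C3-C9 is 2.55 Å long (0.07), N4-C2 is 1.83 Å long (0.44).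

Do these changes fall into separate episodes? The blind forecast that the path would run in two stages does not hold: along the path the bonds change in one stage.

Only now the height. How much does the passage through the ring of four cost? The path's own summit corresponds to a barrier in electronic energy above the minimum at the reactant end of the path at B3LYP-D3(BJ)/def2-SVP in the gas phase that comes to 79.3 kcal/mol. Does a second functional on the same geometry tell otherwise? It returns a barrier in electronic energy above the minimum at the reactant end of the path at ωB97M-V/def2-TZVP//B3LYP-D3(BJ)/def2-SVP in the gas phase that comes to 80.1 kcal/mol. Concerning the height, the blind forecast of 46.0 kcal/mol for the barrier in electronic energy above the minimum at the reactant end of the path at B3LYP-D3(BJ)/def2-SVP in the gas phase came out 33.3 kcal/mol too low.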